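`C[C:9]#[N+:6][N-:8]c1ccccc1.OC[C:7]#[CH:4]>>C[c:9]1[n:6][n:8](-c2ccccc2)[c:7](CO)[cH:4]1`

`C[C:9]#[N+:6][N-:8]c1ccccc1.C[C:7]#[CH:4]>>C[c:9]1[n:6][n:8](-c2ccccc2)[c:7](C)[cH:4]1`

The pair shown is made of two reactions of a single class: each time, from left to right as drawn, a 1,3-dipolar cycloaddition of a nitrile imine to an alkyne.

The one change: the hydroxymethyl member has a hydroxymethyl group on C7 of the alkyne, where the methyl member has a methyl group. Left-hand side, in both members: two molecules. One is the nitrile imine, with C9, N6 and N8 in a row, a triple bond between C9 and N6, a formal plus on N6 and a formal minus on N8. The other is the alkyne, with its triple bond between C7 and C4 and a hydrogen on C4. Right-hand side: one neutral molecule built on a five-membered ring. Going round it, the atoms are C9, N6, N8, C7 and C4. C9-C4 forms and N8-C7 forms, the same two new bonds in both members. No bond breaks, but C9-N6 and C4-C7 are triple bonds no longer; each is a ring bond on the right. The formal charges on N6 and N8 are gone. The changed group sits directly on C7 on both sides, so it is attached to an atom whose bonds change: an alkyne carbon on the left, and on the right a ring carbon bonded to N8 and C4. In the hydroxymethyl member, the oxygen is one carbon away from C7.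

For both members the reaction energy is taken between the separate, relaxed molecules of the two sides, right-hand side less left-hand side; lower means more negative or less positive, and a lower member is named only where the two differ by more than 1.0 kcal/mol; the same structures, optimised at B3LYP-D3(BJ)/def2-SVP, are used for both kinds of energy, and the harmonic frequencies come from that level; neither the level nor the medium changes: each number is a reaction energy at B3LYP-D3(BJ)/def2-SVP in the gas phase; the conditions behind a free energy are an ideal gas at 1 atm for each molecule, and 298.15 K; both reactions join two molecules into one; the entropy lost with the free motion of two molecules enters only the free energy, with a plus sign.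

In electronic energy, -109.9 kcal/mol is computed as the reaction energy of the hydroxymethyl member, -104.6 kcal/mol as that of the methyl member: the hydroxymethyl member is lower in reaction energy by 5.3 kcal/mol.

In free energy the hydroxymethyl member shows a reaction energy of -89.0 kcal/mol, the methyl member one of -85.3 kcal/mol: the hydroxymethyl member is lower in reaction energy by 3.7 kcal/mol.

Run the methyl member's reaction forwards and the hydroxymethyl member's backwards, on paper: the energy of that exchange is the methyl member's reaction energy less the hydroxymethyl member's.

The step from electronic energy to free energy changes the reaction energy of the hydroxymethyl member by +20.9 kcal/mol and that of the methyl member by +19.3 kcal/mol; with its sign, the difference is +5.3 kcal/mol before and +3.7 kcal/mol after the change, 1.6 kcal/mol apart.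

Within the class (190 counted pairs from 199 reactions), a pair's difference changes by a median of 0.5 kcal/mol, against 19.4 kcal/mol for a reaction energy alone, both as sizes; in eight pairs out of ten the change is 1.0 kcal/mol or less; of 136 pairs with a lower member in electronic energy, that member is still the lower in free energy in 130, the other one in 1, and the call is too close in 5; the pairs counted for the class include this pair.

If a pair is a new one of this class, take the difference as it stands in electronic energy and use that value in free energy: eight pairs out of ten stay within 1.0 kcal/mol; the ranking is kept in 130 of 136 ranked pairs; single reaction energies are shifted at least twice as much, 19.4 kcal/mol against 0.5 kcal/mol in the median; what is measured is the change of the kind of energy, not the error of the harmonic treatment.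

Carried over unchanged, this pair's difference would be off by 1.6 kcal/mol, outside the 1.0 kcal/mol allowed; the hydroxymethyl member stays the lower member, in electronic energy and in free energy.

How often such an estimate holds was counted on some computed cases of the class; for further cases it may hold less often.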